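Question: for the cycloaddition `C=C[C:5]#[N+:2][O-:4].COC[CH:6]=[CH2:9]>>C=C[C:5]1=[N:2][O:4][C@H:6](COC)[CH2:9]1`, what does a forecast made from the structures alone say about the barrier and the transition state, and what does the calculation return on each point?

The forecaster could see the two drawn reactants, the drawn product, the list of bonds that change, and the level and medium in which the answer would be judged. It could see no energy, no optimised distance, no bond order and no charge. To fix the names, partner A is `C=C[C:5]#[N+:2][O-:4]`, which bears N2, O4 and C5, and partner B is `[CH2:9]=[CH:6]COC`, which bears C6 and C9. As drawn, partner A carries a vinyl group on C5, a formal positive charge on N2 and a formal negative charge on O4. Partner B has an unsubstituted methylene end, C9, and an inner alkene carbon, C6, which bears the methoxymethyl group. In the product C5-C9 is a new bond and O4-C6 is a new bond. The drawn product is a ring of five atoms, made up of C5, N2, O4, C6 and C9, with the vinyl group still on C5 and the methoxymethyl group still on C6.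

On the distances, the forecaster reasoned that the carbon end of partner A would be its more reactive terminus and that the open methylene end of partner B would be easy to reach. The carbon-carbon contact was therefore expected to be the tighter of the two at the saddle point. The oxygen-carbon contact to the substituted carbon was expected to stay longer. On the barrier, the forecaster thought that the methoxymethyl group would add little electronic bias. It reasoned that the vinyl group would extend the conjugation of partner A and would make it somewhat less reactive. The forecaster assumed that the cost of bringing two molecules together would already be largely paid in the complex, so its guessed barrier should be that of an unactivated alkene counted from that complex. On the position of the saddle point, the forecaster argued that making two sigma bonds would release much free energy and that the forming distances would be long, so the transition state should be early.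

Now the calculation, beginning with geometry. In the optimised saddle point the reacting atoms form a ring of five atoms, and the path has a single stage. The carbon-carbon contact comes out as C5-C9 at 2.18 Å at the transition state, against C5-C9 at 1.51 Å at the product end of the path. For this distance, the blind forecast of 2.15 Å for C5-C9 at the transition state is 0.03 Å shorter than the calculated value and counts as a hit. The oxygen end of partner A stands with O4-C6 at 2.41 Å, against O4-C6 at 1.45 Å at the product end of the path. The blind forecast of 2.35 Å for O4-C6 at the transition state is 0.06 Å shorter than the calculated value and counts as a hit. The motion across the saddle point belongs to a single imaginary frequency of 402i cm-1, and within it C5-C9 makes up 73% of the stretching of the two forming bonds in the imaginary mode.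

The next question is how high the saddle point stands. A word on conventions: unless something else is named, an energy here is a free energy (low modes after Grimme, 1 atm) at ωB97M-V/def2-TZVP on geometries from B3LYP-D3(BJ)/def2-SVP in the gas phase, and a barrier is counted from the complex of the two partners. The computed climb is a barrier of 19.6 kcal/mol in free energy (low modes after Grimme, 1 atm) above the complex of the two partners at ωB97M-V/def2-TZVP//B3LYP-D3(BJ)/def2-SVP in the gas phase. As to the height, the blind forecast of 17.0 kcal/mol for the barrier in free energy (low modes after Grimme, 1 atm) above the complex of the two partners at ωB97M-V/def2-TZVP//B3LYP-D3(BJ)/def2-SVP in the gas phase lies 2.6 kcal/mol under the calculated value. Beyond the saddle point the ring closes with a -41.6 kcal/mol reaction energy in free energy (low modes after Grimme, 1 atm) between the minima at the two ends of the path at ωB97M-V/def2-TZVP//B3LYP-D3(BJ)/def2-SVP in the gas phase.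

What remains is how far the electronic change has come at the saddle point. For what follows, charges are IAO charges and bond orders are Wiberg bond orders in the IAO basis, at B3LYP-D3(BJ)/def2-SVP. The analysis finds that C5-C9 has covered 30% of the way to its product bond order at the transition state and that O4-C6 has covered 21% of the way to its product bond order. Among the bonds already present, the saddle point shows a bond order of 2.04 for C5-N2, a bond order of 1.66 for C9-C6 and a bond order of 1.42 for N2-O4. Between the two molecules, partner A has taken up 0.05 e of charge at the transition state. Averaged over the new bonds, the two forming bonds have made 26% of their change in bond order on average at the transition state. On where the saddle point lies along the path, the blind forecast that the transition state would be early holds: the transition state is early.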